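`C=C[C:5]#[N+:3][O-:6].O=C1C=C(Cl)C(=O)[CH:2]=[CH:8]1`

The bonds change within a ring of five atoms at the saddle point: C5, N3 and O6 of the nitrile oxide, C2 and C8 of the quinone. The first partner, `C=C[C:5]#[N+:3][O-:6]`, carries a vinyl group on C5, and its three reacting atoms stand in a row, with a formal positive charge on N3 and a formal negative charge on O6. The second partner, `O=C1C=C(Cl)C(=O)[CH:2]=[CH:8]1`, is a six-membered ring with two carbonyl groups and two carbon-carbon double bonds. One of these double bonds bears the chlorine atom; the other is C2-C8, whose two carbons each bear a hydrogen. In the product `C=C[C:5]1=[N:3][O:6][C@H:8]2C(=O)C=C(Cl)C(=O)[C@@H:2]12` two new bonds appear: C5-C2 forms and O6-C8 forms. The triple bond C5-N3 drops to a double bond, and C2-C8 drops to a single bond. The product holds a new five-membered ring fused to the six-membered one. The chlorinated double bond and the vinyl group stay as drawn.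

The structures say which bonds change; they leave the energies open. How high is the barrier of this step, and how does the number depend on the level that is named with it? On conventions: the level is B3LYP-D3(BJ)/def2-SVP in the gas phase and the energies are given in electronic energy, unless something else is named; a barrier is counted from the separated molecules. All stationary points were optimised there, and the calculation yields a barrier in electronic energy above the separated molecules at B3LYP-D3(BJ)/def2-SVP in the gas phase that comes to 4.1 kcal/mol. The step comes with a -35.1 kcal/mol reaction energy in electronic energy between the separate, relaxed molecules of the two sides at B3LYP-D3(BJ)/def2-SVP in the gas phase.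

What do the other levels return as single points on these structures? The first to consider gives a barrier in electronic energy above the separated molecules at M06-2X/def2-TZVP//B3LYP-D3(BJ)/def2-SVP in the gas phase that comes to 12.4 kcal/mol. As for the shift, set against B3LYP-D3(BJ)/def2-SVP, M06-2X/def2-TZVP//B3LYP-D3(BJ)/def2-SVP raises the barrier, counted from the separated molecules, by 8.3 kcal/mol, both in electronic energy in the gas phase. Its companion value is a -37.6 kcal/mol reaction energy in electronic energy between the separate, relaxed molecules of the two sides at M06-2X/def2-TZVP//B3LYP-D3(BJ)/def2-SVP in the gas phase.

The remaining two levels are taken one basis set after the other. One of them returns a barrier in electronic energy above the separated molecules at ωB97X-D/def2-SVP//B3LYP-D3(BJ)/def2-SVP in the gas phase that comes to 7.8 kcal/mol. Here, set against B3LYP-D3(BJ)/def2-SVP, ωB97X-D/def2-SVP//B3LYP-D3(BJ)/def2-SVP raises the barrier, counted from the separated molecules, by 3.7 kcal/mol, both in electronic energy in the gas phase. For the two sides of the step the same level has a -41.6 kcal/mol reaction energy in electronic energy between the separate, relaxed molecules of the two sides at ωB97X-D/def2-SVP//B3LYP-D3(BJ)/def2-SVP in the gas phase. The other level yields a barrier in electronic energy above the separated molecules at ωB97X-D/6-311+G(d,p)//B3LYP-D3(BJ)/def2-SVP in the gas phase that comes to 9.6 kcal/mol. It also has a -38.9 kcal/mol reaction energy in electronic energy between the separate, relaxed molecules of the two sides at ωB97X-D/6-311+G(d,p)//B3LYP-D3(BJ)/def2-SVP in the gas phase. For this last case, set against B3LYP-D3(BJ)/def2-SVP, ωB97X-D/6-311+G(d,p)//B3LYP-D3(BJ)/def2-SVP raises the barrier, counted from the separated molecules, by 5.5 kcal/mol, both in electronic energy in the gas phase.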